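How high is the barrier when this amine takes a methyl group from bromomethane, and how close did a forecast from the structures alone come?

Let us take it slowly. The forecaster could see the structures, the bonds that change, the level, the medium and the question put to it; it saw no number of the calculation. Here is the step as drawn: `C([C@@](O)(C1CCCC1)c1ccccc1)C[N:7]1CCCCC1.[CH3:3][Br:8]>>C1(CCCC1)[C@@](CC[N+:7]1(CCCCC1)[CH3:3])(O)c1ccccc1.[Br-:8]`.

The change drawn is an SN2 attack on an alkyl halide by a tertiary amine.

On the left, N7 is a ring nitrogen at the end of a two-carbon chain, and that chain runs to a carbon bearing a hydroxyl group, a phenyl group and a cyclopentyl group. C3 is the methyl carbon, bonded to Br8. On the right, N7 bears four carbons and a positive formal charge, and Br8 is a bromide anion. N7-C3 forms and C3-Br8 breaks.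

The forecaster reasoned that two neutral partners would turn into a separated pair of charges. It reasoned that the barrier would be paid largely by the electrostatic cost of pulling those charges apart. The forecaster argued that bromide should be a good leaving group and that the methyl carbon should be open to attack. It expected three carbon substituents on the nitrogen to stabilize the growing positive charge better than hydrogens would. The forecaster judged that the hydroxyl group would raise the barrier slightly or leave it unchanged. The forecaster reasoned that charge separation would be rewarded only once the bond to nitrogen had nearly formed and the bromide had moved well out. It expected C3-Br8 to be stretched strongly and N7-C3 to be stretched moderately. It guessed a figure for the barrier and a figure for each of the two bonds.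

Now to the calculation. Both geometries and energies come from OrbMol v2, which is a neural network potential. Gas-phase electronic energy is meant, measured from the complex of the two partners, unless said otherwise.

The step has a barrier that comes to 23.6 kcal/mol. The blind guess of 20.0 kcal/mol for the barrier ended up 3.6 kcal/mol too low. The barrier rests on one starting conformer.

Next come the geometries. The charges and the Wiberg bond orders are from GFN2-xTB. The bromomethane shows C3-Br8 of length 1.94 Å at the path's start, and the product shows N7-C3 measuring 1.50 Å at the product end of the path. The three reacting atoms make an angle N7-C3-Br8 of 177° at the saddle. The two changing bonds carry an N7-C3 bond order of 0.33 at the saddle and a C3-Br8 bond order of 0.61.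

For the bond to nitrogen, the computed structure shows N7-C3 measuring 2.02 Å in the transition state. The guess of 2.08 Å for N7-C3 proved 0.06 Å too long. The bond to bromine shows C3-Br8 at 2.42 Å at the saddle. The forecast of 2.50 Å for C3-Br8 proved 0.08 Å too long. The potential approximates ωB97M-V in def2-TZVPD.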